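Bonds to break in `C[c:9]1[n:1][n:7][n:8](-c2cccc(-c3ccc(Cl)cc3)c2)[n:2]1>>C[C:9]#[N+:2][N-:8]c1cccc(-c2ccc(Cl)cc2)c1.[N:1]#[N:7]`: C9-N1 and N8-N7. The step drawn here, read from left to right, is a loss of dinitrogen from a 2,5-disubstituted tetrazole to a nitrile imine.

The reactant `C[c:9]1[n:1][n:7][n:8](-c2cccc(-c3ccc(Cl)cc3)c2)[n:2]1` is a five-membered ring of four nitrogens and one carbon; going round, it runs C9, N1, N7, N8, N2 and back to C9. C9 bears a methyl group. N8 bears the aryl group, while N1, N7 and N2 carry no substituent. That aryl group is a benzene ring joined to N8 through one carbon, and meta to that carbon it carries a second benzene ring, which has a chlorine para to the link between the two rings. No atom of the reactant bears a formal charge as drawn. Neither the methyl group nor the aryl group has a bond that changes in this step.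

No bond forms between atoms that were apart: C9-N2 and N7-N1 already exist in the ring. Cutting C9-N1 and N8-N7 divides the ring into two parts. One part is N1 and N7, still bonded to each other. The other is a chain of C9, N2 and N8, with the methyl group at one end and the aryl group at the other.

The first part leaves as dinitrogen, `[N:1]#[N:7]`, with N7-N1 drawn as a triple bond. The chain is `C[C:9]#[N+:2][N-:8]c1cccc(-c2ccc(Cl)cc2)c1`: C9-N2 is drawn as a triple bond, N2 carries a formal positive charge, and N8, bonded to N2 and the aryl group, carries a formal negative charge.

Geometries from B3LYP-D3(BJ)/def2-SVP; on them electronic energies in the gas phase, barriers from the reactant at its lowest located minimum. Between B3LYP-D3(BJ)/def2-SVP and B3LYP-D3(BJ)/def2-TZVP this step's barrier moves by -3.3 kcal/mol: from 39.1 kcal/mol to 35.8 kcal/mol. Among the 125 steps of its class computed alike the median move is -3.5 kcal/mol; between -3.8 kcal/mol and -3.2 kcal/mol lie eight of ten: this step lies inside that span. What to allow for on a next step of this class computed alike: 0.3 kcal/mol around the barrier at B3LYP-D3(BJ)/def2-SVP with the class's median added, as in eight of ten or more of these steps. Tried on this step: 35.6 kcal/mol expected, 35.8 kcal/mol found at B3LYP-D3(BJ)/def2-TZVP: off by 0.2 kcal/mol, inside the allowance.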